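A forecaster handed this step saw the structures, the bonds that change, the level, the medium and what was asked, and it saw no number of the calculation. The step as drawn is `C[C@:8]1(c2cccnc2)[CH:7]=[CH:1][C:9]1=O>>C/[C:8](c1cccnc1)=[CH:7]/[CH:1]=[C:9]=O`. As drawn, from left to right, this step is an electrocyclic ring opening of a cyclobutenone to a vinylketene.

The reactant holds one ring of four carbon atoms, and a pyridyl ring stands on it as a substituent. C9 carries the carbonyl oxygen, C1 and C7 share the ring double bond, and C8 is the saturated carbon that bears the methyl group and the pyridyl ring. C9-C8 breaks. C1-C7 drops to a single bond, C7-C8 rises to a double bond, and C9-C1 rises to a double bond. The methyl group and the pyridyl ring stay on C8 in the product, and the oxygen stays on C9, so the open chain ends in a ketene unit.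

The forecaster reasoned that opening the small ring should cost less than an ordinary carbon-carbon bond cleavage. It reasoned that the carbonyl at C9 would help further, because the developing p orbital on C9 should gain stabilisation as that atom turned into the ketene carbon. The forecaster thought that the electrons of the breaking bond would flow into the pi framework. The substituents at C8 were expected to matter as well. The forecaster assumed that the methyl group would stabilise partial radical or cationic character at that carbon. It argued that an electron-poor pyridyl ring would still conjugate with the emerging p orbital on C8, and that both groups would lower the barrier relative to an unsubstituted ring. The forecaster inferred a figure for the barrier from these effects. The forecaster pictured C9-C8 at the transition state as stretched from a normal single bond. It reasoned that the reaction should be close to thermoneutral, and it concluded that the transition state should sit in the middle.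

Three questions are open: how high the barrier stands, how long C9-C8 has become at the transition state, and where along the path the saddle point lies.

The path itself comes first. The path runs in one stage. The height of the climb needs a convention. Energies are given in electronic energy at ωB97M-V/def2-TZVP//B3LYP-D3(BJ)/def2-SVP in the gas phase, unless something else is named, and a barrier is counted from the minimum at the reactant end of the path. For the climb from the ring to the saddle point, the barrier in electronic energy above the minimum at the reactant end of the path in the gas phase, always with the saddle point and the minima on both sides as optimised at B3LYP-D3(BJ)/def2-SVP, comes to 24.2 kcal/mol at B3LYP-D3(BJ)/def2-SVP, 24.2 kcal/mol at B3LYP-D3(BJ)/6-31G(d), 22.7 kcal/mol at B3LYP-D3(BJ)/def2-TZVP, 25.2 kcal/mol at PBE0-D3(BJ)/def2-TZVP and 28.5 kcal/mol at ωB97M-V/def2-TZVP. The blind forecast of 27.0 kcal/mol for the barrier in electronic energy above the minimum at the reactant end of the path at ωB97M-V/def2-TZVP//B3LYP-D3(BJ)/def2-SVP in the gas phase lies 1.5 kcal/mol under the calculated value and counts as a hit. For the step as a whole the calculation has a reaction energy in electronic energy between the minima at the two ends of the path at ωB97M-V/def2-TZVP//B3LYP-D3(BJ)/def2-SVP in the gas phase that comes to -4.0 kcal/mol. At this level the step runs further downhill than the forecaster's guess of close to thermoneutral. For the medium, going from the gas phase to the SMD (solvation model based on density) continuum model of acetonitrile at B3LYP-D3(BJ)/def2-SVP, in electronic energy, moves the barrier, counted from the minimum at the reactant end of the path, by 0.8 kcal/mol, which counts as about the same. Likewise, going from the gas phase to the SMD (solvation model based on density) continuum model of toluene at B3LYP-D3(BJ)/def2-SVP, in electronic energy, moves the barrier, counted from the minimum at the reactant end of the path, by 0.6 kcal/mol, which counts as about the same.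

The geometry comes next. The optimised structures have C9-C8 measuring 1.58 Å at the reactant end of the path and C9-C8 measuring 2.11 Å at the transition state. The forecast of 2.10 Å for C9-C8 is 0.01 Å shorter than the calculated value and counts as a hit.

The electronic side of the same structure remains. By bond order is meant the Wiberg bond order in the IAO basis, by charge the IAO charge, at B3LYP-D3(BJ)/def2-SVP. The calculation shows a C9-C8 bond order of 0.39 at the transition state and a C9-C1 bond order of 1.31, and beside them stand a C7-C8 bond order of 1.26 and a C1-C7 bond order of 1.47. C9-C8 stands at 60% of its change in bond order. On the position of the saddle point, the blind forecast that the transition state would be central holds: the saddle point is central.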